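In `Clc1ccc([C@H:11]2[CH:10]=[CH:2][CH2:5][CH:7]=[CH:8]2)cc1>>Clc1ccc(-[c:11]2[cH:10][cH:2][cH:5][cH:7][cH:8]2)cc1.[H][H]`, which of the bonds H11-H5, H11-C11 and C5-H5 has to be made, and which have to be broken? The step drawn here, read from left to right, is a loss of dihydrogen from a cyclohexa-1,4-diene to an arene.

H11-H5 forms, while H11-C11 and C5-H5 break.

What sits at the two reacting carbons? The reactant holds a six-membered carbon ring, with the atoms C11, C10, C2, C5, C7 and C8 in that order. C11 carries H11 and a para-chlorophenyl group. C5 is a methylene carbon, carrying H5 and one other hydrogen. The ring's two double bonds are C10-C2 and C7-C8; C10 and C8 are the neighbours of C11, and C2 and C7 are the neighbours of C5.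

What is new in the product? The six ring atoms now make up a benzene ring, joined to the para-chlorophenyl group at C11. C11-C10, C11-C8, C2-C5 and C5-C7 gain double-bond character. C11 bears the para-chlorophenyl group alone, and C5 bears one hydrogen.

Both barriers are electronic energies in the gas phase, counted from the reactant at its lowest located minimum, on geometries from B3LYP-D3(BJ)/def2-SVP. +0.3 kcal/mol: by so much this step's barrier moves from B3LYP-D3(BJ)/def2-SVP, 45.2 kcal/mol, to B3LYP-D3(BJ)/def2-TZVP, 45.5 kcal/mol. Over 100 steps of the class, computed alike, that change has a median of +0.4 kcal/mol; its middle eight tenths run from +0.2 kcal/mol to +0.6 kcal/mol: this step lies inside that span. Take the barrier at B3LYP-D3(BJ)/def2-SVP of a next step computed alike and add the median of its class; the barrier at B3LYP-D3(BJ)/def2-TZVP should lie within 0.2 kcal/mol of that: eight of ten or more of the counted steps lay inside. This step's own barriers, 45.2 kcal/mol at B3LYP-D3(BJ)/def2-SVP and 45.5 kcal/mol at B3LYP-D3(BJ)/def2-TZVP, differ by 0.3 kcal/mol; once the median is added the distance is 0.1 kcal/mol (the sum: 45.6 kcal/mol): within the allowance. This step is one of the 100 steps counted.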